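Let us read this one from the structures. You start at the reactant end of the path, with the two partners as drawn: `CC(C)(C)OC(=O)[CH:1]=[N+:9]=[N-:4].c1coc([C:8]#[CH:7])n1>>CC(C)(C)OC(=O)[C@H:1]1[N:9]=[N:4][C:8](c2ncco2)=[CH:7]1`. The step drawn here, read from left to right, is a 1,3-dipolar cycloaddition of a diazo compound to an alkyne.

Look at the diazo compound, `CC(C)(C)OC(=O)[CH:1]=[N+:9]=[N-:4]`. Its carbon C1 carries one hydrogen and the tert-butyl ester group, and it is joined to N9, which in turn is joined to the terminal nitrogen N4. N9 has the formal positive charge and N4 the formal negative charge. Now the alkyne, `[CH:7]#[C:8]c1ncco1`. Its triple bond runs between C7, which carries a hydrogen, and C8, which is joined to the oxazole ring.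

Now the product, `CC(C)(C)OC(=O)[C@@H:1]1[CH:7]=[C:8](c2ncco2)[N:4]=[N:9]1`. Two bonds form: C1-C7 and N4-C8. With them, C1, N9, N4, C8 and C7 close into a ring of five atoms. C1-N9 drops to a single bond, and C7-C8, a triple bond on the left of the arrow, is a double bond on the right. The ester group stays on C1 and the oxazole ring stays on C8. You have both ends of the path in front of you now, and your task is to walk from one to the other.

You need two conventions for the walk. The level is B3LYP-D3(BJ)/def2-SVP in the gas phase, the energies are given in electronic energy and a barrier is counted from the complex of the two partners, unless something else is named. The bond orders are of Wiberg's kind, in the IAO basis.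

Where on the path does the transition state lie? The transition state is reached at 31% of the stretch of the path in which the bonds change. Look at C1-C7 and N4-C8 at that place in the calculation. The point at 31% of the stretch of the path in which the bonds change has an electronic energy at B3LYP-D3(BJ)/def2-SVP in the gas phase of 22.0 kcal/mol above the complex of the two partners, with 2.09 Å for C1-C7 (bond order 0.39), 2.40 Å for N4-C8 (0.23).

How high is the barrier, then? The calculation gives a 22.0 kcal/mol barrier at B3LYP-D3(BJ)/def2-SVP in the gas phase, in electronic energy, above the complex of the two partners, and beside it stands a 23.8 kcal/mol barrier at ωB97M-V/def2-TZVP//B3LYP-D3(BJ)/def2-SVP in the gas phase, in electronic energy, above the complex of the two partners.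

Which of the two new bonds has come further at that saddle point? At the transition state, C1-C7 is further along than N4-C8. And how early or late is the transition state? Early or late is judged here by the bond orders: on average the two forming bonds have come 29% of their way at the transition state (early under 40%, late over 60%), which makes it early; the place on the way, in per cent of the stretch, is a second measure.

Do the two new bonds change together, or one after the other? Along the path C1-C7 changes before N4-C8. In numbers, C1-C7 reaches half of its change at 38% of the stretch of the path in which the bonds change, and N4-C8 reaches half of its change at 60% of that stretch. The path has a single stage.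

Move on along the path and keep your eye on C1-C7 and N4-C8. The point at 73% of the stretch of the path in which the bonds change has an electronic energy at B3LYP-D3(BJ)/def2-SVP in the gas phase of 6.3 kcal/mol below the complex of the two partners, with 1.56 Å for C1-C7 (bond order 0.94), 1.94 Å for N4-C8 (0.68). The path goes on beyond the point at 73% of that stretch: the energy there is still 32.4 kcal/mol above the minimum at the product end of the path. The step comes out with a reaction energy of -38.7 kcal/mol at B3LYP-D3(BJ)/def2-SVP in the gas phase, in electronic energy, between the minima at the two ends of the path.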